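Same in both reactions: the molecule `[BH3-][NH3+]`, the methoxymethyl arm on the carbonyl carbon, and the bonds that change. The 4-pyridyl case as drawn: `[BH3-:2][NH3+:3].COC[C:5](c1ccncc1)=[O:1]>>[BH2:2][NH2:3].COC[C@@H:5](c1ccncc1)[OH:1]`. H2 leaves B2 for C5, and H3 leaves N3 for O1. So B2-H2 and H3-N3 break, H2-C5 and H3-O1 form, all in the same step.

What differs is the group on C5: a 4-pyridyl ring in one member, a difluoromethyl group in the other, as in `COC[C:5](=[O:1])C(F)F`. C5 is an atom that gains a bond. The change therefore sits directly on a reacting atom, and O1 is its immediate neighbour.

Open questions for later me: how high is the barrier with each group? Does the change reach only the hydrogen arriving at C5, or also the hydrogen arriving at O1? Where does the step end?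

Energies next: what follows is electronic energy at ωB97M-V/def2-TZVP on geometries from B3LYP-D3(BJ)/def2-SVP in the gas phase wherever nothing else is named, with each barrier counted from the separated molecules. For the barrier itself, from the 4-pyridyl member to the difluoromethyl member the barrier in electronic energy above the separated molecules at ωB97M-V/def2-TZVP//B3LYP-D3(BJ)/def2-SVP in the gas phase goes down by 5.8 kcal/mol, from 5.4 kcal/mol to -0.4 kcal/mol.

Now each member's transition state, bond by bond. Bond orders are Wiberg bond orders in the IAO basis, at B3LYP-D3(BJ)/def2-SVP. The group stands on C5. Start there, with H2-C5 and with B2-H2 at the other end of that hydrogen. The two members are about the same in the mean share of their change in bond order that the four forming and breaking bonds have made, the share of its change in bond order that H2-C5 has made, the share of its change in bond order that B2-H2 has made and the synchronicity, all at the transition state. Inside the 4-pyridyl member, B2-H2 and H2-C5 are about equally far along at the transition state of the 4-pyridyl member.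

Now H3, the hydrogen headed for O1. On the forming side, the share of its change in bond order that H3-O1 has made at the transition state of the 4-pyridyl member, 30%, is larger than that at the transition state of the difluoromethyl member, 24%. On the breaking side, the share of its change in bond order that H3-N3 has made at the transition state of the 4-pyridyl member, 30%, is larger than that at the transition state of the difluoromethyl member, 24%. Within each member the two bonds at H3 compare like this: at the transition state of the 4-pyridyl member, H3-O1 and H3-N3 are about equally far along, and H3-O1 and H3-N3 are about equally far along at the transition state of the difluoromethyl member.

Next, the bonds at H2 against the bonds at H3, one member at a time. For the 4-pyridyl member, at the transition state of the 4-pyridyl member, B2-H2 is further along than H3-O1, and B2-H2 is further along than H3-N3 at the transition state of the 4-pyridyl member. The difluoromethyl member next: at the transition state of the difluoromethyl member, H3-O1 is less advanced than B2-H2, and at the transition state of the difluoromethyl member, H3-N3 is less advanced than B2-H2. One more pair for that member: at the transition state of the difluoromethyl member, H3-N3 is less advanced than H2-C5.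

Where on the path does the saddle point lie? The transition state is early in both members.

And where does the step end? The reaction energy in electronic energy between the separate, relaxed molecules of the two sides at ωB97M-V/def2-TZVP//B3LYP-D3(BJ)/def2-SVP in the gas phase for the difluoromethyl member, -30.0 kcal/mol, is lower than that for the 4-pyridyl member, -24.8 kcal/mol.

To see how far the effect hangs on the method, one further pair of barriers: the barrier in electronic energy above the separated molecules at B3LYP-D3(BJ)/def2-SVP in the gas phase for the difluoromethyl member, -7.5 kcal/mol, is lower than that for the 4-pyridyl member, 0.1 kcal/mol.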